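How far does the barrier for this step differ from one level of theory to the next?

Start with the bonds in `C[N:6]1[C:9](=[O:2])[C:5](=O)[C:7](CC#N)=[C:3]1C(F)(F)F>>C/[N:6]=[C:3](\C(F)(F)F)[C:7](CC#N)=[C:5]=O.[C-:9]#[O+:2]`. Two have to break, N6-C9 and C9-C5, and none has to form. Now read the left side. The ring has five atoms: N6, C9, C5, C7 and C3. N6 carries a methyl group, C3 carries the trifluoromethyl group, and C7 carries a methylene that ends in the cyano group. C9 and C5 are neighbouring carbonyl carbons, and O2 is the oxygen on C9. Both breaking bonds end at C9, so C9 leaves the ring with O2 and comes off as carbon monoxide.

What stays behind is an open chain. N6-C3 rises to a double bond, C7-C3 drops to a single bond, and C5-C7 rises to a double bond, leaving C5 doubly bonded to both C7 and its own oxygen. C9-O2 is drawn double on the left and triple on the right. The step drawn here, read from left to right, is a loss of carbon monoxide from a pyrrole-2,3-dione to an imidoylketene.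

The calculation located the saddle point and the minima on both sides at B3LYP-D3(BJ)/def2-SVP in the gas phase. Every other level here is a single point on those geometries. That leaves three questions to hold on to. What does the dispersion term do to the barrier? What happens on going to B3LYP-D3(BJ)/6-31G(d)? And what happens on going to ωB97X-D/6-311+G(d,p), where functional and basis set both differ?

What follows is electronic energy at B3LYP-D3(BJ)/def2-SVP in the gas phase, with each barrier counted from the reactant at its lowest located minimum, wherever nothing else is named. Take the dispersion term to begin with: at B3LYP-D3(BJ)/def2-SVP, in electronic energy, the D3(BJ) dispersion term moves the barrier, counted from the reactant at its lowest located minimum, by 0.5 kcal/mol: the two values count as about the same. Next comes the change of basis set: from B3LYP-D3(BJ)/def2-SVP to B3LYP-D3(BJ)/6-31G(d)//B3LYP-D3(BJ)/def2-SVP the barrier, counted from the reactant at its lowest located minimum, falls by 2.7 kcal/mol; both barriers are in electronic energy in the gas phase. The third question concerns the level that differs in functional and basis set alike: from B3LYP-D3(BJ)/def2-SVP to ωB97X-D/6-311+G(d,p)//B3LYP-D3(BJ)/def2-SVP the barrier, counted from the reactant at its lowest located minimum, moves by 0.9 kcal/mol: the two values count as about the same; both barriers are in electronic energy in the gas phase.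

Now for the barriers themselves, in the same order of levels. The level of the geometry gives a 50.2 kcal/mol barrier at B3LYP-D3(BJ)/def2-SVP in the gas phase, in electronic energy, above the reactant at its lowest located minimum. With the dispersion term left out, the step has a 50.7 kcal/mol barrier at B3LYP/def2-SVP//B3LYP-D3(BJ)/def2-SVP in the gas phase, in electronic energy, above the reactant at its lowest located minimum. The single point with the changed basis set comes to a 47.5 kcal/mol barrier at B3LYP-D3(BJ)/6-31G(d)//B3LYP-D3(BJ)/def2-SVP in the gas phase, in electronic energy, above the reactant at its lowest located minimum. The single point with the changed functional and basis set comes to a 51.1 kcal/mol barrier at ωB97X-D/6-311+G(d,p)//B3LYP-D3(BJ)/def2-SVP in the gas phase, in electronic energy, above the reactant at its lowest located minimum.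

What about the two ends of the step? On one side stands `CN1C(=O)C(=O)C(CC#N)=C1C(F)(F)F`, and on the other stand `C/N=C(/C(=C=O)CC#N)C(F)(F)F` and `[C-]#[O+]`. The level of the geometry has a 39.5 kcal/mol reaction energy at B3LYP-D3(BJ)/def2-SVP in the gas phase, in electronic energy, between the separate, relaxed molecules of the two sides. With the dispersion term left out, the step shows a 35.6 kcal/mol reaction energy at B3LYP/def2-SVP//B3LYP-D3(BJ)/def2-SVP in the gas phase, in electronic energy, between the separate, relaxed molecules of the two sides. The single point with the changed basis set carries a 37.4 kcal/mol reaction energy at B3LYP-D3(BJ)/6-31G(d)//B3LYP-D3(BJ)/def2-SVP in the gas phase, in electronic energy, between the separate, relaxed molecules of the two sides. The series ends with the changed functional and basis set, at a 33.9 kcal/mol reaction energy at ωB97X-D/6-311+G(d,p)//B3LYP-D3(BJ)/def2-SVP in the gas phase, in electronic energy, between the separate, relaxed molecules of the two sides.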